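Question: how high is the barrier for the cycloaddition `F[C:6]([CH:1]=[CH2:7])=[CH2:8].C[C:4]1=[CH:5]CCC1=O>>C[C@:4]12C(=O)CC[C@H:5]1[CH2:7][CH:1]=[C:6](F)[CH2:8]2`, and which settings of the calculation does the quoted number depend on?

Start with the groups on the reacting atoms. In the diene `F[C:6]([CH:1]=[CH2:7])=[CH2:8]`, C6 carries the fluorine, while C7 and C8 are the two methylene ends. In the enone `C[C:4]1=[CH:5]CCC1=O`, C4 bears the methyl group and sits next to the carbonyl carbon of the five-membered ring, and C5 carries a hydrogen. C7-C5 forms and C8-C4 forms. C7-C1, C6-C8 and C5-C4 each drop to a single bond, and C1-C6 rises to a double bond. The reacting atoms make a ring of six atoms at the endo transition state, and in the product `C[C@@:4]12[CH2:8][C:6](F)=[CH:1][CH2:7][C@@H:5]1CCC2=O` C4 has four carbon neighbours.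

The forecaster reasoned that fluorine on C6 pulls and gives electrons at once and would not change the diene's reactivity greatly. It reasoned that the carbonyl group makes the alkene a willing partner, but that building a quaternary carbon beside the carbonyl should cost something extra against a plain enone. For the reaction energy, the forecaster argued that trading two pi bonds for two sigma bonds should release a great deal of energy, and that the new fused ring and the quaternary carbon would take back only a small amount.

An energy needs its convention: what follows is electronic energy at ωB97M-V/def2-TZVP on geometries from B3LYP-D3(BJ)/def2-SVP in the gas phase wherever nothing else is named, with each barrier counted from the separated molecules. For the saddle point the calculation finds a 22.6 kcal/mol barrier in electronic energy above the separated molecules at ωB97M-V/def2-TZVP//B3LYP-D3(BJ)/def2-SVP in the gas phase. On that height, the blind forecast of 22.0 kcal/mol for the barrier in electronic energy above the separated molecules at ωB97M-V/def2-TZVP//B3LYP-D3(BJ)/def2-SVP in the gas phase lies 0.6 kcal/mol under the calculated value and counts as a hit. The blind forecast of -40.0 kcal/mol for the reaction energy in electronic energy between the separate, relaxed molecules of the two sides at ωB97M-V/def2-TZVP//B3LYP-D3(BJ)/def2-SVP in the gas phase is exactly the calculated value and counts as a hit.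

Next the same geometries are taken through other levels: keeping the structures of the saddle point and of the minima on both sides as B3LYP-D3(BJ)/def2-SVP gave them, the barrier in electronic energy above the separated molecules in the gas phase is 15.4 kcal/mol at B3LYP-D3(BJ)/def2-SVP, 15.2 kcal/mol at B3LYP-D3(BJ)/6-31G(d), 20.1 kcal/mol at B3LYP-D3(BJ)/def2-TZVP, 17.2 kcal/mol at PBE0-D3(BJ)/def2-TZVP and 22.6 kcal/mol at ωB97M-V/def2-TZVP. Each can be set against the geometry's own level. With the other small basis, in electronic energy in the gas phase, the change from B3LYP-D3(BJ)/def2-SVP to B3LYP-D3(BJ)/6-31G(d)//B3LYP-D3(BJ)/def2-SVP moves the barrier, counted from the separated molecules, by 0.1 kcal/mol, which counts as about the same. For the same functional, in electronic energy in the gas phase, the change from B3LYP-D3(BJ)/def2-SVP to B3LYP-D3(BJ)/def2-TZVP//B3LYP-D3(BJ)/def2-SVP raises the barrier, counted from the separated molecules, by 4.7 kcal/mol. For the other hybrid, in electronic energy in the gas phase, the change from B3LYP-D3(BJ)/def2-SVP to PBE0-D3(BJ)/def2-TZVP//B3LYP-D3(BJ)/def2-SVP raises the barrier, counted from the separated molecules, by 1.8 kcal/mol.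

The medium comes at the end. Going from the gas phase to a conductor-like polarizable continuum model of toluene at B3LYP-D3(BJ)/def2-SVP, in electronic energy, moves the barrier, counted from the separated molecules, by 0.1 kcal/mol, which counts as about the same, and going from the gas phase to the SMD (solvation model based on density) continuum model of toluene at B3LYP-D3(BJ)/def2-SVP, in electronic energy, moves the barrier, counted from the separated molecules, by 0.6 kcal/mol, which counts as about the same. For the polar medium, going from the gas phase to a conductor-like polarizable continuum model of acetonitrile at B3LYP-D3(BJ)/def2-SVP, in electronic energy, moves the barrier, counted from the separated molecules, by 0.2 kcal/mol, which counts as about the same, and going from the gas phase to the SMD (solvation model based on density) continuum model of acetonitrile at B3LYP-D3(BJ)/def2-SVP, in electronic energy, moves the barrier, counted from the separated molecules, by 0.2 kcal/mol, which counts as about the same.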